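`CO[C:4](=[CH2:6])[N-:5][N+:9]#[C:2]CC(C)C`

Three groups sit on or next to the reacting atoms of the open-chain reactant. A methoxy group sits on C4, an isobutyl group sits on C2, and C6 is a methylene end joined to C4 by a double bond. Between C4 and C2 runs a pair of nitrogens: N5 is bonded to C4 and bears a formal negative charge, while N9 is bonded to N5, bears a formal positive charge and is joined to C2 by a triple bond. The atoms C6, C4, N5, N9 and C2 thus make up an open chain of five, with the methylene end at one terminus and the carbon bearing the isobutyl group at the other. The reaction as drawn is `CO[C:4](=[CH2:6])[N-:5][N+:9]#[C:2]CC(C)C>>CO[C:4]1=[N:5][N:9]=[C:2](CC(C)C)[CH2:6]1`. The one new bond is C2-C6, which joins those two termini. The product is a five-membered ring. The methoxy group stays on C4 and the isobutyl group stays on C2. In the drawing, C4-C6 drops to a single bond and N5-C4 rises to a double bond. C2-N9 is drawn as a triple bond on the left and as a double bond on the right. Both formal charges are gone from the drawn product.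

The step drawn here, read from left to right, is a 1,5-electrocyclisation of an N-vinyl nitrile imine. The path has a single stage. Here the level is B3LYP-D3(BJ)/def2-SVP in the gas phase, energies are told in electronic energy and a barrier is measured from the minimum at the reactant end of the path, save where something else is named. The charges are IAO charges and the bond orders are of Wiberg's kind, in the IAO basis.

Where does the transition state lie? The transition state lies at 26% of the stretch of the path in which the bonds change. The bond to look at is C2-C6. Once 26% of the stretch of the path in which the bonds change lies behind, the electronic energy at B3LYP-D3(BJ)/def2-SVP in the gas phase has come to 14.2 kcal/mol above the minimum at the reactant end of the path; C2-C6 measures 2.48 Å (bond order 0.29). How high is the barrier? The step has a barrier that comes to 14.2 kcal/mol in electronic energy above the minimum at the reactant end of the path at B3LYP-D3(BJ)/def2-SVP in the gas phase, and beside it stands a barrier that comes to 11.9 kcal/mol in electronic energy above the minimum at the reactant end of the path at ωB97M-V/def2-TZVP//B3LYP-D3(BJ)/def2-SVP in the gas phase. How far has the bond change come at the transition state? Judged by how far the bond change has come at the transition state, 23% (under 40% early, over 60% late), the transition state is early; the per cent of the stretch says where it lies on the way, which is another measure. At what point of the stretch does C2-C6 reach the middle of its change? C2-C6 reaches half of its change at 47% of the stretch of the path in which the bonds change. Then the atoms to look at are C2 and C6. Once 73% of the stretch of the path in which the bonds change lies behind, the electronic energy at B3LYP-D3(BJ)/def2-SVP in the gas phase has come to 8.3 kcal/mol below the minimum at the reactant end of the path; C2-C6 measures 1.95 Å (bond order 0.81). From the point at 73% of that stretch the energy has 35.7 kcal/mol yet to fall to the minimum at the product end of the path. The step has a reaction energy that comes to -44.0 kcal/mol in electronic energy between the minima at the two ends of the path at B3LYP-D3(BJ)/def2-SVP in the gas phase. B3LYP-D3(BJ)/def2-SVP puts this step's reaction energy too high: on the same geometries ωB97M-V/def2-TZVP gives -54.8 kcal/mol.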